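`Clc1ccc([C:5](=[O:8])[SiH3:9])cc1`

C5 of `Clc1ccc([C:5](=[O:8])[SiH3:9])cc1` carries three groups as drawn: O8 through a double bond, Si9 as a silyl group with three hydrogens, and a benzene ring whose chlorine atom stands para to C5. The other side of the step is `Clc1ccc([C:5][O:8][SiH3:9])cc1`. The step drawn here, read from left to right, is a 1,2-shift of silicon from carbon to oxygen in an acylsilane. The molecule on the left is a neutral carbonyl compound, and its acyl part is a para-chlorobenzoyl group. The molecule on the right is a neutral carbene: C5 has two bonded neighbours, O8 and a carbon of the ring, and carries no hydrogen. O8 there bridges C5 and Si9, and the molecule is a silyloxycarbene with the para-chlorophenyl ring as the other group on the carbene carbon. On the left, O8 has C5 as its one neighbour, and Si9 has C5 as its one neighbour besides the hydrogens. Si9-O8 is the new bond on the product side, joining silicon to the oxygen of the carbonyl group. Si9-C5 is lost, and the silicon atom of the product is bonded to oxygen and hydrogens alone. C5-O8 drops to a single bond. One set of geometries, optimised at B3LYP-D3(BJ)/def2-SVP, serves both levels; the energies are electronic, in the gas phase; a reaction energy is the difference between the reactant and the product, each at its lowest located minimum. For this step the calculation gives a reaction energy of 32.4 kcal/mol at B3LYP-D3(BJ)/def2-SVP and of 28.6 kcal/mol at B3LYP-D3(BJ)/def2-TZVP: a shift of -3.8 kcal/mol. In this class, with 105 steps counted, the median shift is -3.7 kcal/mol and eight of ten fall between -4.2 kcal/mol and -3.3 kcal/mol; this step, one of those counted, lies inside that span. For a further step of this class, take 3.7 kcal/mol off its reaction energy at B3LYP-D3(BJ)/def2-SVP to estimate the one at B3LYP-D3(BJ)/def2-TZVP, with a margin of 0.5 kcal/mol, as far as that span reaches from the median; the margin is on the shift between the two levels alone, not on how accurate either level is. On this step: 32.4 kcal/mol less 3.7 kcal/mol gives 28.7 kcal/mol; the value computed at B3LYP-D3(BJ)/def2-TZVP is 28.6 kcal/mol, a gap of 0.1 kcal/mol, inside the margin.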